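Which bonds change in the step `c1cc([C@H:5]2[CH:4]=[CH:2][CH2:9][CH:1]=[CH:11]2)co1>>c1cc(-[c:5]2[cH:4][cH:2][cH:9][cH:1][cH:11]2)co1.[H][H]`, and how high is its barrier?

As drawn, C5 carries one hydrogen, H5, and a furan ring joined through a carbon that has no bond to the oxygen; C9 carries H9, one further hydrogen and no other group. The step drawn here, read from left to right, is a loss of dihydrogen from a cyclohexa-1,4-diene to an arene.

The reactant holds one six-membered carbon ring with two double bonds. C4-C2 and C1-C11 are those double bonds, and they separate the two saturated ring carbons on either side: C5 is bonded to C4 and C11, and C9 is bonded to C2 and C1. The C5-H5 and C9-H9 bonds break, and H5-H9 forms, which gives the dihydrogen molecule. C5-C4, C5-C11, C2-C9 and C9-C1, drawn single in the reactant, each gain double-bond character, and C4-C2 and C1-C11 become bonds of the new ring. The product `[cH:9]1[cH:2][cH:4][c:5](-c2ccoc2)[cH:11][cH:1]1` has a benzene ring in place of the diene ring, with the furan ring and no hydrogen on C5 and one hydrogen on C9.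

The geometries come from B3LYP-D3(BJ)/def2-SVP; the barriers, electronic energies in the gas phase, count from the reactant at its lowest located minimum. Between B3LYP-D3(BJ)/def2-SVP and B3LYP-D3(BJ)/def2-TZVP this step's barrier moves by +0.5 kcal/mol: from 44.2 kcal/mol to 44.7 kcal/mol. Among the 100 steps of its class computed alike the median move is +0.4 kcal/mol; between +0.2 kcal/mol and +0.6 kcal/mol lie eight of ten: this step lies inside that span. Take the barrier at B3LYP-D3(BJ)/def2-SVP of a next step computed alike and add the median of its class; the barrier at B3LYP-D3(BJ)/def2-TZVP should lie within 0.2 kcal/mol of that: in the class itself that held for eight of ten or more of the steps. Taken as it is, this step's barrier at B3LYP-D3(BJ)/def2-SVP misses the one at B3LYP-D3(BJ)/def2-TZVP by 0.5 kcal/mol; with the median added it reads 44.6 kcal/mol and misses by 0.1 kcal/mol: within the allowance. The 100 steps counted include this step.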